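In `C[c:2]1nc[cH:5][n:7][n:6]1.Br[C:1]#[CH:9]>>C[c:2]1nc[cH:5][c:1](Br)[cH:9]1.[N:7]#[N:6]`, two bonds have to be made, C2-C9 and C5-C1, and two broken, C2-N6 and N7-C5. As drawn, from left to right, this step is a Diels-Alder reaction of a triazine or pyridazine with an alkyne in which dinitrogen leaves in the same kinetic step. From the saddle point the path followed at this level leads down to the aromatic ring and dinitrogen and passes the bicyclic adduct's geometry without stopping at a minimum. One reactant is a methyl triazine, a six-membered ring of three carbon and three nitrogen atoms. N6 and N7 are ring neighbours. The methyl group stands on C2, which is bonded to N6 and to an unlabelled ring nitrogen, and C5, bonded to N7, carries a hydrogen. The other reactant is bromoacetylene, whose triple bond joins C1, which carries the bromine, to C9, which carries a hydrogen. The new bond C2-C9 links the methyl-bearing ring carbon to the hydrogen-bearing alkyne carbon, and the new bond C5-C1 links a hydrogen-bearing ring carbon to the bromine-bearing alkyne carbon. The product side holds two molecules. One is a bromo methyl pyridine, a six-membered ring of five carbon atoms and one nitrogen atom, in which the ring path from C2 runs through C9 and C1 to C5. The other is dinitrogen, in which N6 and N7 are joined by a triple bond and have no bond to carbon. Each reaction energy is taken between the separate, relaxed molecules of the two sides; the geometries come from B3LYP-D3(BJ)/def2-SVP and stay the same at both levels; electronic energies in the gas phase are used throughout. The reaction energy of this step is -105.5 kcal/mol at M06-2X/def2-TZVP, -106.9 kcal/mol at ωB97M-V/def2-TZVP: a shift of -1.4 kcal/mol. Among the 296 steps counted for this class, the same change of level shifts the reaction energy by -1.4 kcal/mol in the median, by -1.8 kcal/mol to -0.9 kcal/mol in eight of ten; this step is among those counted and lies inside that span. For a further step of this class, the class's rule gives that step's reaction energy at ωB97M-V/def2-TZVP as the one at M06-2X/def2-TZVP less 1.4 kcal/mol, allowing 0.5 kcal/mol, as far as that span reaches from the median; what the margin covers is the shift's spread among the counted steps, not the error of either level. Worked on this step, -105.5 kcal/mol less 1.4 kcal/mol makes -106.9 kcal/mol: the value at ωB97M-V/def2-TZVP, to the tenth; without the median shift the two values lie 1.4 kcal/mol apart.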